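On one carbon of a cyclobutane ring sits a sulfoxide sulfur, and the neighbouring carbon belongs to a second cyclobutane ring: `C[S@:7](=[O:3])[C:8]1([CH:2]2CCC2)CCC1>>C[S:7][OH:3].C1C[C:8](=[C:2]2CCC2)C1`. As drawn, from left to right, this step is a sulfoxide syn elimination. The reactant is `C[S@:7](=[O:3])[C:8]1([CH:2]2CCC2)CCC1`, a single molecule that holds both rings. S7 carries a methyl group, the doubly bonded O3 and the ring carbon C8. C8 has no hydrogen: its four bonds go to S7, to C2 and to two methylene groups of its ring. C2 is the ring carbon next door, and it carries H2, C8 and two methylene groups of the other ring. Three bonds are drawn to change: C8-S7 breaks, H2-C2 breaks and H2-O3 forms. Two molecules come out. In `C[S:7][OH:3]`, O3 now bears the former H2 and a single bond to S7. In `C1C[C:8](=[C:2]2CCC2)C1`, C2-C8 rises to a double bond linking the two rings, and neither of these carbons bears a hydrogen. On geometries from B3LYP-D3(BJ)/def2-SVP throughout: electronic energies in the gas phase, with barriers from the reactant at its lowest located minimum. This step's barrier reads 24.3 kcal/mol at B3LYP/def2-SVP and 26.4 kcal/mol at B3LYP-D3(BJ)/def2-SVP, a move by +2.1 kcal/mol. In its class the 121 steps computed alike have a median move of +1.0 kcal/mol; eight of ten moves range from +0.1 kcal/mol to +2.1 kcal/mol: this step lies at the upper edge of that span. The class moves by +1.0 kcal/mol in the median, by less than its allowance; on a single step the median may help or not; on a next step computed alike the B3LYP/def2-SVP barrier and the class's median together estimate the barrier that B3LYP-D3(BJ)/def2-SVP would give, allowance 1.1 kcal/mol: eight of ten or more of the steps counted came within the allowance. The bare distance between this step's two barriers is 2.1 kcal/mol; the class's median added gives a sum of 25.3 kcal/mol, 1.1 kcal/mol away: within the allowance. This step is itself among the 121 steps counted. B3LYP-D3(BJ)/def2-SVP puts this step's barrier too low: on the same geometries ωB97M-V/def2-TZVP gives 39.8 kcal/mol.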